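Which bonds have to be made and broken in `Br[C:4]([CH:8]=[C:6]=[O:1])=[O:9].C1C[C:3](=[O:10])C1>>Br[C:4]1=[CH:8][C:6](=[O:1])[O:10][C:3]2(CCC2)[O:9]1`, and what barrier does the calculation give for it?

As drawn, from left to right, this step is a [4+2] cycloaddition of an alpha-oxoketene with a carbonyl compound to a 1,3-dioxin-4-one.

Two bonds have to be made, O9-C3 and C6-O10, and none has to be broken outright: every pair of atoms bonded on the left stays bonded on the right. Take the left-hand molecule, `[O:1]=[C:6]=[CH:8][C:4](=[O:9])Br`, atom by atom. C4 bears the bromine and a double bond to O9, and a single bond joins it to C8. C8 carries one hydrogen and a double bond to C6, and C6 ends the chain with its double bond to O1. The right-hand molecule, `[O:10]=[C:3]1CCC1`, is cyclobutanone: a four-membered ring of C3 and three methylene groups, with O10 doubly bonded to C3. Beyond O10, the carbonyl carbon C3 bears just its two ring neighbours.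

Now pair the ends. O9 of the chain meets C3, and C6 at the other end of the chain meets O10. Three bonds give up their double bond: O9-C4 drops to a single bond, C8-C6 drops to a single bond, and C3-O10 drops to a single bond. Between them, C4-C8 rises to a double bond. O1 is drawn doubly bonded to C6 on both sides of the arrow.

The product, `[O:1]=[C:6]1[CH:8]=[C:4](Br)[O:9][C:3]2(CCC2)[O:10]1`, has a new six-membered ring of C3, O9, C4, C8, C6 and O10. C3 now bears two ring oxygens and is shared with the four-membered ring as a spiro centre, and C4 holds the bromine on the new double bond.

Gas phase, electronic energies, barriers from the complex of the two partners; the geometries come from B3LYP-D3(BJ)/def2-SVP. The two molecules first bind to a complex that lies 6.3 kcal/mol below them at M06-2X/def2-TZVP; from the separated molecules the saddle point stands at 3.5 kcal/mol: the barriers here count from the complex, where the climb starts. This step's barrier reads 9.8 kcal/mol at M06-2X/def2-TZVP and 9.4 kcal/mol at ωB97M-V/def2-TZVP, a move by -0.4 kcal/mol. Eight of ten of the 248 steps of its class computed alike show a move between -1.5 kcal/mol and -0.7 kcal/mol, with a median of -1.1 kcal/mol: this step lies over the upper end of that span. In eight of ten or more of these steps the class's median, added to the barrier at M06-2X/def2-TZVP, gave the barrier at ωB97M-V/def2-TZVP to within 0.4 kcal/mol: on a next step of the class computed alike allow for that much. On this step itself 9.8 kcal/mol with the median added gives 8.7 kcal/mol, 0.7 kcal/mol from the 9.4 kcal/mol at ωB97M-V/def2-TZVP: outside that allowance; with nothing added the two barriers lie 0.4 kcal/mol apart; this step is itself among the 248 steps counted.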